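Which ends of `COC1=CCC=C1` and `O=CC(F)F` can join, in what four ways, and how high is each barrier?

Let us begin with the drawing, this time with labels on the reacting atoms: `CO[C:1]1=[CH:8]C[CH:5]=[CH:3]1` and `FC(F)[CH:9]=[O:2]`. The ring has five atoms: C1, C8, a methylene carbon, C5 and C3. The diene runs C8, C1, C3, C5, with its double bonds at C8-C1 and C3-C5. The methoxy group sits on C1, an inner carbon of the diene, and C8 is bonded directly to C1. C5 carries no group of its own; it is bonded to C3 and to the methylene carbon, which also joins C8. In the aldehyde, C9 bears the difluoromethyl group and is double-bonded to O2.

Two bonds form on every path, and the fork lies in which end goes where. On the meta paths the new bonds are C8-C9 and C5-O2: `CO[C:1]1=[CH:8]C[CH:5]=[CH:3]1.FC(F)[CH:9]=[O:2]>>CO[C:1]1=[CH:3][C@@H:5]2C[C@H:8]1[C@@H:9](C(F)F)[O:2]2`. On the para paths they are C5-C9 and C8-O2: `CO[C:1]1=[CH:8]C[CH:5]=[CH:3]1.FC(F)[CH:9]=[O:2]>>CO[C:1]1=[CH:3][C@@H:5]2C[C@H:8]1[O:2][C@H:9]2C(F)F`. Each pairing comes as an exo and an endo path, named by the difluoromethyl group. In each case C9-O2, C8-C1 and C3-C5 drop to single bonds, and C1-C3 rises to a double bond. At the transition state the reacting atoms form a ring of six atoms.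

From the structures one would expect the methoxy group to push electron density mainly onto C8. The forecaster reasoned that C5 would stay much less nucleophilic. It reasoned that the difluoromethyl group would make C9 strongly electrophilic. The forecaster argued that the meta paths would pair the most nucleophilic end with the most electrophilic atom. The forecaster expected that the para paths would be a mismatch with the higher barriers. Within each pairing the forecaster expected a small preference for endo.

Here the level is ωB97M-V/def2-TZVP//B3LYP-D3(BJ)/def2-SVP in the gas phase, energies are told in electronic energy and a barrier is measured from the separated molecules, save where something else is named. On the four barriers: the blind forecast that the barriers would rise in the order the endo meta path, the exo meta path, the endo para path and the exo para path holds as far as the calculation tells them apart: in rising order of the barrier in electronic energy above the separated molecules at ωB97M-V/def2-TZVP//B3LYP-D3(BJ)/def2-SVP in the gas phase: the exo meta path, 9.0 kcal/mol, and the endo meta path, 9.4 kcal/mol, about the same; the endo para path, 15.5 kcal/mol; the exo para path, 17.6 kcal/mol.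

Between the two meta paths, the barrier in electronic energy above the separated molecules at ωB97M-V/def2-TZVP//B3LYP-D3(BJ)/def2-SVP in the gas phase of the endo meta path and that of the exo meta path lie 0.4 kcal/mol apart, which counts as about the same. The exo meta path and the endo meta path lie too close to name a winner. Across the fork, the barrier in electronic energy above the separated molecules at ωB97M-V/def2-TZVP//B3LYP-D3(BJ)/def2-SVP in the gas phase of the exo meta path lies 6.5 kcal/mol below that of the endo para path. For the exo pair, the barrier in electronic energy above the separated molecules at ωB97M-V/def2-TZVP//B3LYP-D3(BJ)/def2-SVP in the gas phase of the exo para path lies 8.6 kcal/mol above that of the exo meta path.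

Now let us look inside the transition states, with one word on terms: by bond order is meant the Wiberg bond order in the IAO basis, at B3LYP-D3(BJ)/def2-SVP. Start with the exo meta path: C8-C9 has covered 62% of the way to its product bond order at the transition state of the exo meta path, and C5-O2 has covered 25% of the way to its product bond order. Taking the pair as one, the two forming bonds have made 44% of their change in bond order on average. The endo meta path has the same two bonds to follow: C8-C9 has covered 56% of the way to its product bond order at the transition state of the endo meta path, and C5-O2 has covered 27% of the way to its product bond order. For that pair, the two forming bonds have made 42% of their change in bond order on average. Turning to the para bonds, C5-C9 has covered 55% of the way to its product bond order at the transition state of the endo para path, and C8-O2 has covered 33% of the way to its product bond order. Over both bonds, the two forming bonds have made 44% of their change in bond order on average. The remaining path gives this account: C5-C9 has covered 55% of the way to its product bond order at the transition state of the exo para path, and C8-O2 has covered 33% of the way to its product bond order. With its pair in view, the two forming bonds have made 44% of their change in bond order on average.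

As for the place on the path, the transition state is central in all four paths. Now the balance between the two new bonds: in rising order of the synchronicity at the transition state: the exo meta path, 0.58; the endo meta path, 0.66; the endo para path, 0.75, and the exo para path, 0.75, about the same.

Next come the products. Closing to `COC1=C[C@@H]2C[C@H]1[C@@H](C(F)F)O2` comes with a reaction energy on the exo meta path of -20.0 kcal/mol in electronic energy between the separate, relaxed molecules of the two sides at ωB97M-V/def2-TZVP//B3LYP-D3(BJ)/def2-SVP in the gas phase. The product `COC1=C[C@@H]2C[C@H]1[C@H](C(F)F)O2` comes with a reaction energy on the endo meta path of -20.7 kcal/mol in electronic energy between the separate, relaxed molecules of the two sides at ωB97M-V/def2-TZVP//B3LYP-D3(BJ)/def2-SVP in the gas phase. For `COC1=C[C@H]2C[C@@H]1O[C@H]2C(F)F` the calculation has a reaction energy on the endo para path of -19.4 kcal/mol in electronic energy between the separate, relaxed molecules of the two sides at ωB97M-V/def2-TZVP//B3LYP-D3(BJ)/def2-SVP in the gas phase. The product `COC1=C[C@@H]2C[C@H]1O[C@H]2C(F)F` has a reaction energy on the exo para path of -18.9 kcal/mol in electronic energy between the separate, relaxed molecules of the two sides at ωB97M-V/def2-TZVP//B3LYP-D3(BJ)/def2-SVP in the gas phase.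

Does the reaction energy go along with the barrier here?

Among the four paths, in every pair that differs in both, the lower barrier in electronic energy above the separated molecules at ωB97M-V/def2-TZVP//B3LYP-D3(BJ)/def2-SVP in the gas phase goes with the lower reaction energy between the separate, relaxed molecules of the two sides; in two further pairs the barrier differs though the reaction energy does not.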